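The forecaster thought first of a migration: the methyleneamino group should shift from oxygen to nitrogen within one molecule. What has to be known before that thought can be weighed? The structures come first. The reactant is `[H]/[N:5]=[C:3](\N)[O:8][N:7]=C` and the product is `C=[N:7][NH:5][C:3](N)=[O:8]`. In the reactant N7 is bonded to O8, O8 to C3, and C3 is drawn with a double bond to N5. In the product N7 is bonded to N5, and C3 is drawn with a double bond to O8. Between the two pictures O8-N7 breaks and N7-N5 forms. C3-N5 drops to a single bond, and C3-O8 rises to a double bond. The four reacting atoms N7, O8, C3 and N5 form a ring of four at the saddle point.

How high should the barrier be? The forecaster reasoned that a four-centre shift of a heteroatom over a three-atom frame would be electronically poorly matched. It reasoned that the lone pair on the migrating nitrogen would be only partly available to help. The forecaster expected a strong driving force from the change to a carbonyl group and a nitrogen-nitrogen bond. It thought that the amino group on the central carbon would bring the barrier down somewhat, but that the barrier would remain high.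

Where should the saddle point sit, and how long should the two partial bonds be? The forecaster argued that the release of energy would pull the saddle point toward the reactant, yet it expected the forced ring to keep both partial bonds long and alike in extension. The forecaster concluded that the transition state would be central, and it expected the forming bond to be somewhat the longer of the two.

Now the geometry, the question that can be asked without any energy. The ring of four atoms has O8-N7 at 2.00 Å and N7-N5 at 2.13 Å at the transition state. A length says nothing by itself on how much bonding is left, and a second quantity is needed; the bond orders are of Wiberg's kind, in the IAO basis and the charges are IAO charges, at B3LYP-D3(BJ)/def2-SVP on the data set's geometries. The calculation gives an O8-N7 bond order of 0.42 at the transition state and an N7-N5 bond order of 0.40. The two bonds inside the frame show a C3-N5 bond order of 1.44 and a C3-O8 bond order of 1.32. How far has each of the two partner-changing bonds come? O8-N7 has made 59% of its change in bond order, and N7-N5 has made 36% of its change in bond order. O8-N7 is further along than N7-N5 at the transition state. On average the two forming and breaking bonds stand at 47% of their change in bond order at the transition state. Where does the charge sit in the ring? The calculation gives a charge of -0.01 e on N7, a charge of -0.51 e on N5 and a charge of -0.44 e on O8.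

Before any energy can be read, its convention must be fixed: what follows is electronic energy at B3LYP-D3/TZVP in the gas phase wherever nothing else is named, with each barrier counted from the reactant as the data set optimised it on its own. The RGD1 data set gives the energies, at B3LYP-D3/TZVP; ours, on the set's geometries, are the bond orders and charges, at B3LYP-D3(BJ)/def2-SVP; the set assigned the saddle point to this reaction with a trained classifier, and it reports no path followed from it at a DFT level. The data set lists this step in the opposite direction: the side told here as the reactant is the one that it lists as the product, and the barrier told here is counted from the data set's own energies of the saddle point and of that side.

What does the climb cost? The calculation gives a barrier of 42.1 kcal/mol in electronic energy at B3LYP-D3/TZVP in the gas phase (above the reactant as the data set optimised it on its own). What of the driving force? The calculation gives a reaction energy in electronic energy at B3LYP-D3/TZVP in the gas phase (between the molecules of the two sides, each as the data set optimised it on its own) that comes to -31.4 kcal/mol. For the way back it gives a reverse barrier in electronic energy at B3LYP-D3/TZVP in the gas phase (above the product as the data set optimised it on its own) that comes to 73.5 kcal/mol.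

The verdicts can now be taken item by item. On the barrier: the blind forecast of 42.0 kcal/mol for the barrier in electronic energy at B3LYP-D3/TZVP in the gas phase (above the reactant as the data set optimised it on its own) came out 0.1 kcal/mol too low, which counts as a hit. On the breaking bond: the blind forecast of 1.85 Å for O8-N7 at the transition state came out 0.15 Å too short, which counts as a hit. On the forming bond: the forecast of 1.95 Å for N7-N5 came out 0.18 Å too short. On the place of the saddle point: the blind forecast that the transition state would be central holds: this is a central transition state.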